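In `[cH:7]1[cH:10][n:4][n:5][cH:11][n:2]1.NC(=O)[CH:9]=[CH2:6]>>NC(=O)[C@@H:9]1[C@H:11]2[N:5]=[N:4][C@H:10]([CH:7]=[N:2]2)[CH2:6]1`, C9 of the alkene carries the amide group, its partner C6 is a methylene end, and C10 and C11 of the ring each carry one hydrogen. C10 has N4 and C7 as ring neighbours, and C11 has N5 and N2.

The step drawn here, read from left to right, is a Diels-Alder reaction of an azine with an alkene.

The left side holds two molecules: `[cH:7]1[cH:10][n:4][n:5][cH:11][n:2]1`, a six-membered ring of three carbons and three nitrogens, and `[CH2:6]=[CH:9]C(N)=O`, which is acrylamide. In the ring, N4 and N5 are bonded to each other, while N2 stands alone between C7 and C11. The right side is one bicyclic molecule, `NC(=O)[C@H:9]1[CH2:6][C@H:10]2[CH:7]=[N:2][C@@H:11]1[N:5]=[N:4]2`, in which C10 and C11 are the ring-junction atoms, linked by three bridges of two atoms each: N4 and N5, C7 and N2, C6 and C9. Two bonds form, and both are new on the product side: C10-C6 and C11-C9. No link between two atoms is gone; among the old bonds, what changes is the order. C6-C9 drops to a single bond. C10-N4, N5-C11, C7-C10 and C11-N2 each drops to a single bond, while N4-N5 rises to a double bond and C7-N2 rises to a double bond.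

Both levels are run on one set of geometries, from B3LYP-D3(BJ)/def2-SVP; the comparison is of electronic energies in the gas phase; a reaction energy is the difference between the separate, relaxed molecules of the two sides. At B3LYP/def2-SVP this step's reaction energy is -7.9 kcal/mol; at B3LYP-D3(BJ)/def2-SVP it is -16.6 kcal/mol: a shift of -8.7 kcal/mol. In this class, with 586 steps counted, the median shift is -10.4 kcal/mol and eight of ten fall between -12.3 kcal/mol and -8.6 kcal/mol; among those counted, this step lies inside that span. Given a further step of the class, the class's rule gives its reaction energy at B3LYP-D3(BJ)/def2-SVP as the one at B3LYP/def2-SVP less 10.4 kcal/mol; the margin is 1.9 kcal/mol, as far as that span reaches from the median; what the margin covers is the shift's spread among the counted steps, not the error of either level. For this step the rule yields -7.9 kcal/mol less 10.4 kcal/mol, that is -18.3 kcal/mol, against -16.6 kcal/mol at B3LYP-D3(BJ)/def2-SVP, a gap of 1.7 kcal/mol, inside the margin.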